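Start with what is drawn. The first partner, `N[C:7](=O)[O:4]O`, has a carbonyl carbon, C7, that carries an amino group, the carbonyl oxygen and the oxygen O4, and O4 in turn carries a hydroxyl group. The second partner, `[CH2:1]=[C:2](C)C`, is an alkene with a plain methylene end, C1, and an inner carbon, C2, that bears two methyl groups. In the product `C[C:2](C)([CH2:1][C:7](N)=O)[O:4]O` the amide carbon sits on C1 and the hydroperoxy group sits on C2. The whole change is `N[C:7](=O)[O:4]O.C[C:2](C)=[CH2:1]>>C[C:2](C)([O:4]O)[CH2:1][C:7](N)=O`. Written out bond by bond: C1-C7 forms, C2-O4 forms, C7-O4 breaks, and C2-C1 drops to a single bond. No hydrogen changes its place. The reacting atoms C1, C2, O4 and C7 form a ring of four atoms at the transition state.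

What would one make of this from the structures alone? The forecaster reasoned that a small ring of this kind should cost a great deal of energy. It reasoned that the two methyl groups on C2 would let positive charge settle there, and that the methylene end C1 would be the end that attacks. It thought that C7 would take that attack as the electrophilic carbon, and that O4 should leave readily with its hydroxyl group. The forecaster expected C1 to bind to C7 at the start, with O4 swinging over to C2 only afterwards. The forecaster argued that the ring would have to contract before the new carbon-oxygen bond could pay anything back, so it expected a late transition state. It also expected such uneven motion to run in two stages through a single saddle point. The forecaster judged that the lost alkene pi bond and a weak driving force should add to the cost, and it set its barrier on those grounds.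

Now to the path itself, walked from the reactant end. Two conventions are needed: the level is B3LYP-D3(BJ)/def2-SVP in the gas phase and the energies are given in electronic energy, unless something else is named; a barrier is counted from the complex of the two partners. For the bonds, the bond orders are of Wiberg's kind, in the IAO basis.

The place to look on the way up is the pair of new contacts, carbon to carbon and carbon to oxygen, beside the bond that has to go: 25% into the stretch of the path in which the bonds change, the electronic energy at B3LYP-D3(BJ)/def2-SVP in the gas phase stands at 40.7 kcal/mol above the complex of the two partners; C1-C7 is 2.15 Å long (bond order 0.20), C2-O4 is 2.26 Å long (0.06), C7-O4 is 1.48 Å long (0.82).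

Where is the top? In the calculation the transition state comes at 41% of the stretch of the path in which the bonds change. On the position of that saddle point: the blind forecast that the transition state would be late does not hold: judged by how far the bond changes have come, the transition state is early. The climb comes out as a barrier in electronic energy above the complex of the two partners at B3LYP-D3(BJ)/def2-SVP in the gas phase that comes to 50.5 kcal/mol. A single-point energy on the same geometries gives a barrier in electronic energy above the complex of the two partners at ωB97M-V/def2-TZVP//B3LYP-D3(BJ)/def2-SVP in the gas phase that comes to 52.4 kcal/mol. The blind forecast of 45.0 kcal/mol for the barrier in electronic energy above the complex of the two partners at B3LYP-D3(BJ)/def2-SVP in the gas phase lies 5.5 kcal/mol under the calculated value.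

Do the two new bonds change side by side or one by one? As for the sequence, the blind forecast that C1-C7 would change before C2-O4 along the path holds: along the path C1-C7 changes before C2-O4. Concerning the form of the path, the forecast that the path would run in two stages does not hold: the path runs in one stage.

What remains is the product end, where the thing to check is how the hydroperoxy oxygen stands between C2 and C7: 99% into the stretch of the path in which the bonds change, the electronic energy at B3LYP-D3(BJ)/def2-SVP in the gas phase stands at 3.5 kcal/mol above the complex of the two partners; C1-C7 is 1.52 Å long (bond order 0.95), C2-O4 is 1.52 Å long (0.86), C7-O4 is 2.25 Å long (0.06).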